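The groups on and next to the reacting atoms can be read directly from the drawing of the step, `[N-:3]=[N+:5]=[O:1].N#CCOC(=O)[CH:9]=[CH2:4]>>N#CCOC(=O)[C@@H:9]1[N:3]=[N:5][O:1][CH2:4]1`. The step drawn here, read from left to right, is a 1,3-dipolar cycloaddition of nitrous oxide to an alkene. Nitrous oxide, `[N-:3]=[N+:5]=[O:1]`, is an unbranched chain of three atoms with no substituent: the terminal N3 bears a formal negative charge, the central N5 a formal positive charge, and O1 stands at the other end, uncharged. The alkene, `[CH2:4]=[CH:9]C(=O)OCC#N`, is cyanomethyl acrylate. Its C4 is a methylene end with two hydrogens, and its C9 carries one hydrogen and the carbonyl carbon of the ester group. The single-bonded oxygen of that ester leads to a methylene group, which bears the cyano group. The product, `N#CCOC(=O)[C@H:9]1[CH2:4][O:1][N:5]=[N:3]1`, is one neutral molecule built on a five-membered ring of O1, N5, N3, C9 and C4, with two nitrogens joined by a double bond. O1-C4 is a new bond, and N3-C9 is a new bond. No drawn connection is gone: O1-N5 drops to a single bond, and C4-C9 drops to a single bond. The formal charges on N3 and N5 are absent from the product side. C9 there holds four different substituents, namely hydrogen, the ester group, N3 and C4, and it is drawn as one stereoisomer. By reaction energy is meant the difference between the separate, relaxed molecules of the two sides; electronic energies in the gas phase are used throughout; only the level of the energy changes: the geometries are those of B3LYP-D3(BJ)/def2-SVP. For this step the calculation gives a reaction energy of -5.0 kcal/mol at M06-2X/def2-TZVP and of -6.7 kcal/mol at ωB97M-V/def2-TZVP, a shift of -1.7 kcal/mol. For this class (152 counted steps), the shift has its median at -2.5 kcal/mol; -3.0 kcal/mol to -1.8 kcal/mol holds eight of ten; this step, one of those counted, lies over that span. For a further step in this class, the estimate of the reaction energy at ωB97M-V/def2-TZVP is the value at M06-2X/def2-TZVP less 2.5 kcal/mol; the margin is 0.7 kcal/mol, that span's farthest reach from its median; what the margin covers is the shift's spread among the counted steps, not the error of either level. Applied to this step, the rule turns -5.0 kcal/mol into -7.5 kcal/mol (less 2.5 kcal/mol), against -6.7 kcal/mol at ωB97M-V/def2-TZVP, a gap of 0.8 kcal/mol, outside the margin.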